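`C1COC([CH2:4][OH:6])O1.CC/[CH:9]=[N:8]/C>>C1COC([CH:4]=[O:6])O1.CC[CH2:9][NH:8]C`

`FC(F)[CH2:4][OH:6].CC/[CH:9]=[N:8]/C>>FC(F)[CH:4]=[O:6].CC[CH2:9][NH:8]C`

Read from left to right, both reactions drawn here are of one class: each is an uncatalysed transfer of two hydrogens from an alcohol to an imine.

The imine is the same in both reactions: C9 carries an ethyl group and a hydrogen and is double-bonded to N8, which carries a methyl group. The bond changes are the same too. Each alcohol is a primary one, with C4 holding two hydrogens, one of them H4, and O6, which holds H6. The bonds H4-C4 and O6-H6 break, and the bonds H4-C9 and H6-N8 form. C4-O6 rises to a double bond, and C9-N8 drops to a single bond.

The one group that is changed sits directly on C4, an atom whose bond to H4 breaks. In the 1,3-dioxolan-2-yl member it is a saturated five-membered ring of three carbons and two oxygens, joined to C4 through the ring carbon between the two oxygens. In the difluoromethyl member it is a single carbon carrying two fluorines and a hydrogen. The group's own bonds neither form nor break as drawn. Each member gives an aldehyde that keeps its group on C4. Both give the same secondary amine, with a propyl chain, a methyl group and the former H6 on N8.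

Both kinds of energy rest on the geometries computed at B3LYP-D3(BJ)/def2-SVP, and the harmonic frequencies are computed there too; the barriers are given at B3LYP-D3(BJ)/def2-SVP, in the gas phase, all of them; at 1.0 kcal/mol or less a gap counts as too close to call; either member's barrier starts from the separated molecules; for the free energies every molecule counts as an ideal gas at 1 atm and 298.15 K; at the saddle point the two molecules move as one: of two molecules' translation and rotation only one molecule's is left, and the free energy counts that loss where the electronic energy does not.

For the 1,3-dioxolan-2-yl member the barrier in electronic energy is 18.1 kcal/mol, for the difluoromethyl member it is 16.9 kcal/mol; between the two lies a gap of 1.2 kcal/mol, the difluoromethyl member being the lower.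

The barriers in free energy are 29.3 kcal/mol for the 1,3-dioxolan-2-yl member and 28.1 kcal/mol for the difluoromethyl member: the difluoromethyl member has the lower barrier, by 1.2 kcal/mol.

Between electronic energy and free energy the two barriers move by +11.2 kcal/mol (the 1,3-dioxolan-2-yl member) and +11.2 kcal/mol (the difluoromethyl member); the gap, the difluoromethyl member's barrier less the 1,3-dioxolan-2-yl member's, stays at -1.2 kcal/mol: unchanged to the tenth.

Taking the counted pairs of the class together, 166 pairs of 154 reactions, a barrier's move has a median size of 10.4 kcal/mol, a gap's move one of 0.5 kcal/mol, and eight of ten gaps move by no more than 0.9 kcal/mol; of the 95 pairs whose gap is called in electronic energy, the order in free energy is the same in 77, the reverse in none and too close to call in 18; this pair is one of those counted.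

When a further pair of the class is taken up, take the gap in electronic energy as the estimate of the gap in free energy, usually to within 0.9 kcal/mol; a barrier by itself moves by 10.4 kcal/mol in the median, at least twice as far as a gap (0.5 kcal/mol); the 0.9 kcal/mol comes from the spread of the gaps' moves and says nothing of the error of the harmonic treatment.

Worked on this pair: a move of 0.0 kcal/mol, within the allowance of 0.9 kcal/mol; the pair's order holds: the difluoromethyl member has the lower barrier in electronic energy and in free energy.

How often such an estimate holds was counted on some computed cases of the class; for further cases it may hold less often.

With the geometries unchanged, a better level, ωB97M-V/def2-TZVP, gives electronic barriers of 28.7 kcal/mol for the 1,3-dioxolan-2-yl member and 27.6 kcal/mol for the difluoromethyl member.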